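What happens to the bonds when this ring ketone gives up carbon monoxide, and how high is the climb?

Start with the drawing, `O=C[C:1]1=[CH:4][CH2:9][C:7](=[O:2])[CH2:8]1>>O=C[C:1]([CH:4]=[CH2:9])=[CH2:8].[C-:7]#[O+:2]`. The reactant holds a five-membered ring. The carbonyl carbon C7 carries O2 and sits between two methylene carbons, C8 and C9. C8 is joined to C1, which bears the formyl group, and C9 is joined to C4. C1 and C4 share the double bond of the ring. Two bonds break, C9-C7 and C8-C7, both at C7, and no bond forms. On the right of the arrow, C9-C4 rises to a double bond, C1-C8 rises to a double bond, and C4-C1 drops to a single bond, while C7-O2 rises to a triple bond as C7 and O2 leave as carbon monoxide.

The step drawn here, read from left to right, is a cheletropic loss of carbon monoxide from a cyclic ketone to a diene.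

Now look at what one might reason from these structures alone. The forecaster reasoned that both bonds to C7 would have to stretch before the new diene and the carbon monoxide paid anything back. It thought that the formyl group on C1 would ease the climb a little by spreading electron density from C8 into the carbonyl, but it was mistaken about that conjugation: C1 is the middle carbon of the allyl unit C8-C1-C4, so density left on C8 can spread to C4 but not into the formyl group. The forecaster expected a single stage with one transition state. From its mistaken premise about the formyl group, it reasoned that stretching C8-C7 would place electron density on C8, next to the formyl-bearing C1, so C8-C7 should run ahead of C9-C7. It expected the transition state to sit centrally on the path because bond breaking should be far advanced while the diene and carbon monoxide were only partly formed.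

Let us turn to the calculation. For all the numbers that come next, the level is B3LYP-D3(BJ)/def2-SVP in the gas phase and the energies are given in electronic energy, unless something else is named; a barrier is counted from the minimum at the reactant end of the path. The bond orders are of Wiberg's kind, in the IAO basis.

Take the two bonds at C7: at 27% of the stretch of the path in which the bonds change the electronic energy at B3LYP-D3(BJ)/def2-SVP in the gas phase is 34.7 kcal/mol above the minimum at the reactant end of the path, with C9-C7 at 2.00 Å (bond order 0.65), C8-C7 at 1.64 Å (0.87).

Where does the transition state lie? The transition state lies at 55% of the stretch of the path in which the bonds change. The blind forecast that the transition state would be central holds: judged by how far the bond changes have come at the transition state, 59% on average (under 40% early, over 60% late), the transition state is central; the per cent of the stretch says where it lies on the way, which is another measure.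

How high is that saddle point? The climb to it comes out as a 51.6 kcal/mol barrier in electronic energy above the minimum at the reactant end of the path at ωB97M-V/def2-TZVP//B3LYP-D3(BJ)/def2-SVP in the gas phase. The path's own figure is a 49.3 kcal/mol barrier in electronic energy above the minimum at the reactant end of the path at B3LYP-D3(BJ)/def2-SVP in the gas phase. The blind forecast of 46.0 kcal/mol for the barrier in electronic energy above the minimum at the reactant end of the path at B3LYP-D3(BJ)/def2-SVP in the gas phase came out 3.3 kcal/mol too low.

Do the two bonds change together, or one after the other? C9-C7 reaches half of its change at 41% of the stretch of the path in which the bonds change, and C8-C7 reaches half of its change at 55% of that stretch. The blind forecast that the path would run in one stage holds: along the path the bonds change in one stage. As for the sequence, the forecast that C8-C7 would change before C9-C7 along the path has the numbers leaning against it: they put C9-C7 ahead, though not by enough on every measure for a firm call.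

On the way down from the saddle point, C9 and C8 are again the atoms to watch: at 74% of the stretch of the path in which the bonds change the electronic energy at B3LYP-D3(BJ)/def2-SVP in the gas phase is 43.9 kcal/mol above the minimum at the reactant end of the path, with C9-C7 at 2.48 Å (bond order 0.14), C8-C7 at 2.25 Å (0.22).

The point at 74% of that stretch is not the path's end: its energy stands 17.0 kcal/mol above the minimum at the product end of the path. The calculation gives a 26.9 kcal/mol reaction energy in electronic energy between the minima at the two ends of the path at B3LYP-D3(BJ)/def2-SVP in the gas phase.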